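`CC(C)(C)[CH:2]=[C:7]=O.O=[C:6]=[CH:3]F`

Two bonds have to be made, C2-C6 and C7-C3, and you can read both off the drawing: `CC(C)(C)[CH:2]=[C:7]=O.O=[C:6]=[CH:3]F>>CC(C)(C)[C@@H:2]1[C:7](=O)[C@@H:3](F)[C:6]1=O`. The step drawn here, read from left to right, is a [2+2] cycloaddition of two ketenes to a cyclobutane-1,3-dione.

What stands on the left? Two separate molecules. One is tert-butylketene, `CC(C)(C)[CH:2]=[C:7]=O`, in which C2 is double-bonded to the central carbon C7. The other is fluoroketene, `O=[C:6]=[CH:3]F`, in which C3 is double-bonded to the central carbon C6. And on the right? One molecule, `CC(C)(C)[C@H:2]1[C:6](=O)[C@H:3](F)[C:7]1=O`, whose ring has four carbons: C2, C6, C3 and C7.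

How do the two partners join? C2-C6 links the substituted end of tert-butylketene to the central carbon of fluoroketene. C7-C3 links the central carbon of tert-butylketene to the substituted end of fluoroketene. Each ketene therefore gives the ring one substituted carbon and one carbonyl carbon.

Which bonds are gone? As drawn, no atom loses a partner: C2-C7 drops to a single bond, and C3-C6 drops to a single bond.

What sits at the reacting atoms? The tert-butyl group and a hydrogen stand on C2, and the fluorine and a hydrogen stand on C3. In the product, C2 and C3 are both drawn as stereocentres with a defined configuration.

Both reaction energies are differences between the separate, relaxed molecules of the two sides, product side less reactant side; geometries, harmonic frequencies and energies are all computed at B3LYP-D3(BJ)/def2-SVP in the gas phase; throughout this class two molecules become one; each species counts as an ideal gas at 1 atm, 298.15 K. For this step the calculation gives a reaction energy of -38.3 kcal/mol in electronic energy and of -21.4 kcal/mol in free energy: its correction is +16.9 kcal/mol. By itself the entropy term is +14.3 kcal/mol: of two molecules' translation and rotation only one molecule's is left in the product; zero-point energy and thermal enthalpy make up the other +2.6 kcal/mol of the correction. Class aside, over 22,021 computed steps in which two molecules become one, none larger than 28 non-hydrogen atoms, the correction has a median of +18.1 kcal/mol, and four in five lie between +16.1 kcal/mol and +19.7 kcal/mol; a step of an unknown class can go by this: add 18.1 kcal/mol to its electronic reaction energy, give or take 2.0 kcal/mol. That count is mostly of cycloadditions, though, and a whole class of any kind can lie outside its margin, often at about 15 kcal/mol. In this class by itself 52 steps are counted: a median correction of +16.6 kcal/mol, with four in five from +15.8 kcal/mol to +17.3 kcal/mol; this step lies inside that range. The class's rule gives a further step's reaction energy in free energy as its electronic reaction energy plus 16.6 kcal/mol, give or take 0.8 kcal/mol, that range's farthest reach from its median; both margins are on the correction between the two kinds of energy, neither on the level's own error. For this step the coarser estimate is -20.2 kcal/mol, the computed value -21.4 kcal/mol: 1.2 kcal/mol away, inside the coarser rule's margin of 2.0 kcal/mol. With the class known, -38.3 kcal/mol plus 16.6 kcal/mol comes to -21.7 kcal/mol, which leaves 0.3 kcal/mol to the computed -21.4 kcal/mol, inside the class's margin of 0.8 kcal/mol; of the two the class's rule lands nearer.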